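Which bonds are made and which are lost when two ketene molecules combine as `C[C:1](C)=[C:6]=O.C[C:3](C)=[C:8]=O>>C[C:1]1(C)[C:6](=O)[C:3](C)(C)[C:8]1=O`?

Two methyl groups sit on C1 and two on C3; C6 and C8, the central carbons of the ketene units, each bear a doubly bonded oxygen atom. As drawn, from left to right, this step is a [2+2] cycloaddition of two ketenes to a cyclobutane-1,3-dione. On the left stand two separate molecules of one and the same ketene, `CC(C)=C=O`, labelled `C[C:1](C)=[C:6]=O` and `C[C:3](C)=[C:8]=O`: one holds the double bond C1-C6, the other the double bond C3-C8. The right side is a single molecule, `C[C:1]1(C)[C:6](=O)[C:3](C)(C)[C:8]1=O`, built on a four-membered carbon ring. Around that ring the carbonyl carbons C6 and C8 alternate with the methyl-bearing carbons C1 and C3. Two bonds form, and each joins the two ketene units: C1-C8 links the methyl-bearing carbon of one unit to the central carbon of the other, and C6-C3 links the central carbon of the C1 unit to the methyl-bearing carbon of the C8 unit. C1-C6 drops to a single bond, and C3-C8 drops to a single bond.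

The geometries, the harmonic frequencies and the energies all come from one level, B3LYP-D3(BJ)/def2-SVP in the gas phase; for both reaction energies the reactant side's energy is taken off the product side's: a difference between the separate, relaxed molecules of the two sides; throughout this class two molecules become one. For this step the calculation gives a reaction energy of -32.8 kcal/mol in electronic energy and of -29.7 kcal/mol with zero-point energy: its correction is +3.1 kcal/mol. The correction is a change in zero-point energy, the energy that every vibration keeps even at absolute zero: two molecules end as one, so free motion has turned into further vibrations, and the product side holds more zero-point energy. Over 22,029 computed steps of every class in which two molecules become one (up to 28 non-hydrogen atoms), the middle one of the corrections is +4.5 kcal/mol; four in five stay between +3.4 kcal/mol and +5.6 kcal/mol; without a class to go by, the estimate is the electronic reaction energy plus 4.5 kcal/mol, give or take 1.1 kcal/mol. That count is mostly of cycloadditions, though, and a whole class of any kind can lie outside its margin. For the 52 steps counted in this class alone the correction has a median of +3.4 kcal/mol and spans +3.2 kcal/mol to +3.7 kcal/mol in four cases of five; this step's own correction lies under that range. On a further step of the class the estimate of the reaction energy with zero-point energy is its electronic reaction energy plus 3.4 kcal/mol, give or take 0.3 kcal/mol, that range's farthest reach from its median; it is the correction's spread that the margin measures: how accurate the reaction energy is at this level is another matter. On this step the coarser rule gives -28.3 kcal/mol against -29.7 kcal/mol computed: 1.4 kcal/mol apart, outside the coarser rule's margin of 1.1 kcal/mol. With the class's median instead, -32.8 kcal/mol plus 3.4 kcal/mol makes -29.4 kcal/mol, 0.3 kcal/mol away from the computed -29.7 kcal/mol, inside the class's margin of 0.3 kcal/mol; on this step the class's rule is the closer of the two; since the class's margin is the longer side of the class's range, a step beyond the end nearer the median can still lie inside that margin.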